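How much does it cost to bring these two partners to their transition state? We put the reaction on the board: `n1(c(nnn1)[C@H](CC)N1CCN(c2sc3cc([N+]([O-])=O)ccc3n2)CC1)C[c:5]1scc[cH:7]1.F[C:1](F)F>>c1cc(cc2c1nc(N1CCN(CC1)[C@H](c1n(C[C:5]3[C@@H:7]([C:1](F)(F)F)C=CS3)nnn1)CC)s2)[N+]([O-])=O`. As drawn, the step is an attack of a small carbon radical on a ring carbon of a five-membered aromatic ring.

Let us read the drawing slowly. The trifluoromethyl radical brings C1, which carries three fluorines. The substrate offers a five-membered ring of four carbons and one sulfur. Which groups sit on or next to the reacting atoms? C5 is bonded to the sulfur and bears a methylene group, which links the ring to the rest of the substrate. C7 is the ring neighbour of C5 and carries a hydrogen. One bond forms, C7-C1, and none breaks. In the product C7 bears both the hydrogen and the trifluoromethyl group, C5-C7 drops to a single bond, and C5 is drawn with the unpaired electron.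

That leaves us two questions about the saddle point. How far apart are C7 and C1 there, and how long is the ring bond C5-C7? The calculation gives C7-C1 of length 2.20 Å at the transition state, against a C7-C1 distance of 1.53 Å at the path's product end. For the ring bond we line up three pictures: a C5-C7 distance of 1.36 Å at the reactant end, a C5-C7 distance of 1.39 Å at the saddle point and a C5-C7 distance of 1.50 Å at the path's end.

Now the energy: the scale is gas-phase electronic energy, from the isolated molecules. The source of energies and geometries is OrbMol v2 (a neural network potential). How high is the step? We arrive at a barrier that comes to 3.4 kcal/mol. And where does the step end? The two sides differ by a reaction energy that comes to -24.0 kcal/mol between the isolated, relaxed molecules of the two sides. The barrier rests on one initial conformer. The potential imitates ωB97M-V/def2-TZVPD. A shift fitted to DFT on like steps raised the energy of the separated reactants by four tenths of a kcal/mol.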